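The bonds to be made and broken, named by their atom labels, come straight off this drawing: `C[C:6]#[N+:4][CH2-:2].C[C:8]([N+](=O)[O-])=[CH2:5]>>C[C:6]1=[N:4][CH2:2][C@@:8](C)([N+](=O)[O-])[CH2:5]1`.

The step drawn here, read from left to right, is a 1,3-dipolar cycloaddition of a nitrile ylide to an alkene.

Two bonds form, C6-C5 and C2-C8, and no bond on the drawing is lost outright. The ylide, `C[C:6]#[N+:4][CH2-:2]`, reacts through a chain of three atoms. C6 carries a methyl group and is triple-bonded to N4, N4 bears a formal positive charge, and N4 is joined to C2, a methylene carbon with a formal negative charge. The alkene, `C[C:8]([N+](=O)[O-])=[CH2:5]`, has a plain methylene end, C5, double-bonded to C8, and C8 carries a methyl group and a nitro group. C5 bears two hydrogens and nothing else, and the same goes for C2. The two outer atoms of the ylide, C6 and C2, meet the two alkene carbons: C6 joins the unsubstituted end, C5, and C2 joins the substituted carbon, C8. C5-C8 drops to a single bond.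

The product, `C[C:6]1=[N:4][CH2:2][C@@:8](C)([N+](=O)[O-])[CH2:5]1`, is a five-membered ring holding one nitrogen. In it the formal charges of the ylide are gone, and its triple bond is drawn as a double bond inside the ring, with the methyl group still on that ring carbon. C8 now bears its methyl group, its nitro group and two ring bonds, a quaternary stereocentre drawn in one configuration, while C2 and C5 are ring methylene groups. The nitro group keeps its own pair of formal charges.

On geometries from B3LYP-D3(BJ)/def2-SVP throughout: electronic energies in the gas phase, with barriers from the complex of the two partners. At B3LYP-D3(BJ)/def2-SVP the saddle point lies 5.3 kcal/mol below the separated molecules and above the complex to which they first bind, 7.0 kcal/mol below them: the barriers here count from that complex. One caution: in a basis of this size each partner borrows the other's basis functions once the two are close, which lowers the complex and the transition state by a few kcal/mol against the separated molecules (basis-set superposition). From B3LYP-D3(BJ)/def2-SVP to ωB97M-V/def2-TZVP this step's barrier goes from 1.7 kcal/mol to 3.7 kcal/mol: by +2.0 kcal/mol. That move has a median of +1.3 kcal/mol in its class (193 steps computed alike) and runs from +0.5 kcal/mol to +1.9 kcal/mol in eight of ten: this step lies over the upper end of that span. A next step of this class computed alike: its barrier at B3LYP-D3(BJ)/def2-SVP plus the class's median, give or take 0.8 kcal/mol, is what to expect at ωB97M-V/def2-TZVP: it held in eight of ten or more of these steps. This step's own sum, 3.0 kcal/mol, misses its barrier at ωB97M-V/def2-TZVP by 0.7 kcal/mol: within the allowance; the allowance is the longer of the span's two sides, so a step beyond the span's nearer end can still lie within the allowance; without the median added the miss is 2.0 kcal/mol; this step is itself among the 193 steps counted.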